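Which bonds change in `[CH:8]#[N+:3][CH2-:1].FC(F)(F)Oc1ccc([C:6]#[N:9])cc1>>FC(F)(F)Oc1ccc([C:6]2=[N:9][CH2:1][N:3]=[CH:8]2)cc1`, and what do I allow for on the barrier of a next step of this kind?

Two bonds have to be made, C8-C6 and C1-N9, and no bond is drawn as broken outright. As drawn, from left to right, this step is a 1,3-dipolar cycloaddition of a nitrile ylide to a cyano group. Start with the ylide, `[CH:8]#[N+:3][CH2-:1]`. Its chain runs from C8 through N3 to C1. C8 is a terminal carbon with one hydrogen, joined to N3 by a triple bond. N3 carries a formal positive charge, and C1, a methylene end, carries a formal negative charge. The partner, `FC(F)(F)Oc1ccc([C:6]#[N:9])cc1`, is a benzene ring with two substituents para to each other. One is a trifluoromethoxy group, bound through its oxygen. The other is the cyano group: C6 is bound to the ring and triple-bonded to N9, and N9 is a terminal nitrogen. Each end of the ylide meets one atom of the cyano group, C8 at C6 and C1 at N9. The product, `FC(F)(F)Oc1ccc([C:6]2=[N:9][CH2:1][N:3]=[CH:8]2)cc1`, has a new five-membered ring of C6, N9, C1, N3 and C8, attached to the benzene ring at C6. C6-N9 drops to a double bond. C8 now bears its hydrogen, C6 and a double bond to N3; C1 is a methylene group between N3 and N9; and the formal charges are gone.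

The geometries come from B3LYP-D3(BJ)/def2-SVP; the barriers, electronic energies in the gas phase, count from the separated molecules. This step's barrier reads 11.2 kcal/mol at B3LYP/def2-SVP and 6.0 kcal/mol at B3LYP-D3(BJ)/def2-SVP, a move by -5.2 kcal/mol. In its class the 34 steps computed alike have a median move of -6.2 kcal/mol; eight of ten of those steps lie between -8.2 kcal/mol and -5.1 kcal/mol: this step lies inside that span. For a next step of this class computed alike, add the class's median to its barrier at B3LYP/def2-SVP and allow 2.0 kcal/mol either way for the barrier at B3LYP-D3(BJ)/def2-SVP: of the steps counted, eight of ten or more bear that out. By themselves this step's two barriers differ by 5.2 kcal/mol; adding the median gives 5.0 kcal/mol and leaves 1.0 kcal/mol: within the allowance. This step is itself among the 34 steps counted.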